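The forecaster thought of a thermal ene reaction on seeing `C[C:8](=[C:9](N)N)[CH2:1]C.[CH2:6]=[CH2:4]>>C/[C:8]([C:9](N)(N)[CH2:4][CH3:6])=[CH:1]/C`. Partner A is `C[CH2:1][C:8](C)=[C:9](N)N`, which bears C1, H1, C8 and C9, and partner B is `[CH2:6]=[CH2:4]`, which bears C4 and C6. As drawn, C9 carries two amino groups and is double-bonded to C8. C8 carries a methyl group, and its neighbour C1 carries a methyl group and H1. Partner B has two methylene ends, C4 and C6. In the product C9-C4 is a new bond, C6-H1 is a new bond, and C1-H1 is lost. C8-C1 rises to a double bond, while C9-C8 and C4-C6 each drop to a single bond. The reacting atoms make a ring of six atoms at the transition state.

The forecaster reasoned that ethylene without an activating group would be a weak enophile. It reasoned that the two amino groups should send some charge toward the ethylene fragment and ease the step. Against this, C9 would become a quaternary center bearing two nitrogens and two carbon groups. The forecaster expected the conjugation of the nitrogen lone pairs with the double bond to be lost in the product. It expected the methyl groups on C8 and C1 to add a further cost. The forecaster judged that these effects would leave one estimate for the barrier.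

The forecaster assumed that the migrating hydrogen would sit roughly midway between its two carbons, with C1-H1 stretched to match. It reasoned that electron density pushed out by the ene component should leave C9-C4 slightly stretched. It expected both partial bonds to lie about midway between their reactant and product values. The forecaster concluded that the transition state would be central.

The calculation begins with the stationary point itself. What follows is electronic energy at B3LYP-D3(BJ)/def2-SVP in the gas phase wherever nothing else is named, with each barrier counted from the complex of the two partners. The saddle point has a single imaginary frequency of 1131i cm-1, and along the path the bonds change in one stage. The path carries a -17.7 kcal/mol reaction energy in electronic energy between the minima at the two ends of the path at B3LYP-D3(BJ)/def2-SVP in the gas phase.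

Next comes the height of the climb, in three evaluations. The climb comes out as a barrier of 39.5 kcal/mol in electronic energy above the complex of the two partners at M06-2X/def2-TZVP//B3LYP-D3(BJ)/def2-SVP in the gas phase. A second evaluation gives a barrier of 40.5 kcal/mol in electronic energy above the complex of the two partners at ωB97M-V/def2-TZVP//B3LYP-D3(BJ)/def2-SVP in the gas phase. The third value is a barrier of 33.3 kcal/mol in electronic energy above the complex of the two partners at B3LYP-D3(BJ)/def2-SVP in the gas phase, and the blind forecast of 33.0 kcal/mol for the barrier in electronic energy above the complex of the two partners at B3LYP-D3(BJ)/def2-SVP in the gas phase came out 0.3 kcal/mol too low, which counts as a hit.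

The next question is how the cost of the climb divides between the partners. The electronic distortion energy of partner B at B3LYP-D3(BJ)/def2-SVP in the gas phase, 13.6 kcal/mol, is smaller than that of partner A, 43.2 kcal/mol. The two partners then meet with an electronic interaction energy of -24.8 kcal/mol between the two distorted partners at the transition state at B3LYP-D3(BJ)/def2-SVP in the gas phase.

Now the three bonds that form or break, one at a time. The breaking bond starts from C1-H1 at 1.11 Å at the reactant end of the path. The optimised transition state has C1-H1 at 1.47 Å at the transition state, and the forecast of 1.35 Å for C1-H1 came out 0.12 Å too short. The bond from H1 to its new carbon appears with C6-H1 at 1.32 Å and C6-H1 at 1.10 Å at the product end of the path. The new carbon-carbon bond comes to C9-C4 at 1.55 Å. The transition state holds C9-C4 at 2.35 Å at the transition state, and the forecast of 2.20 Å for C9-C4 came out 0.15 Å too short, which counts as a hit.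

The imaginary mode divides among these three bonds. Of the stretching of the three forming and breaking bonds in the imaginary mode, C1-H1 makes up 51%, of the stretching of the three forming and breaking bonds in the imaginary mode, C6-H1 makes up 48%, and of the stretching of the three forming and breaking bonds in the imaginary mode, C9-C4 makes up 1%.

The electronic structure of the saddle point comes next. Bond orders are Wiberg bond orders in the IAO basis and charges are IAO charges. The carbon framework shows a C8-C1 bond order of 1.34 at the transition state, a C9-C8 bond order of 1.34 and a C4-C6 bond order of 1.40. The three forming and breaking bonds show a C6-H1 bond order of 0.53, a C9-C4 bond order of 0.32 and a C1-H1 bond order of 0.38.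

The frontier orbitals of the two partners can be set beside this. The gap from the HOMO of partner A to the LUMO of partner B at B3LYP-D3(BJ)/def2-SVP, 4.9 eV, is smaller than the gap from the HOMO of partner B to the LUMO of partner A at B3LYP-D3(BJ)/def2-SVP, 8.6 eV. Partner A has given up 0.17 e of charge at the transition state.

The last question is how far the bonds have come. C1-H1 has covered 59% of the way to its product bond order at the transition state. C6-H1 has covered 55% of the way to its product bond order. C9-C4 has covered 32% of the way to its product bond order. The three forming and breaking bonds have made 49% of their change in bond order on average, and the blind forecast that the transition state would be central holds: this is a central transition state.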